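What the forecaster saw was the reaction as drawn: `C[CH2:9][N:4]=[O:7].N/[N:1]=[CH:3]\N>>C[CH2:9][C@H:3](N)[N:1](N)[N:4]=[O:7]`. The forecaster thought of it as a concerted group transfer through a four-membered cyclic arrangement. Partner A is `C[CH2:9][N:4]=[O:7]`, which bears N4, O7 and C9, and partner B is `N/[CH:3]=[N:1]\N`, which bears N1 and C3. In partner A an ethyl group stands on N4, and N4 is doubly bonded to O7. In partner B the carbon C3 carries one amino group and is doubly bonded to N1, which carries the other. In the product C3 is bonded to C9, and N1 is bonded to N4. Two bonds form, C9-C3 and N4-N1, and C9-N4 breaks, while C3-N1 drops to a single bond.

The forecaster reasoned that a shift of an alkyl carbon through so small a cyclic arrangement would be electronically unfavourable and costly. It argued that the substituents should help only to a limited degree. The forecaster expected N4 to act as the electrophilic end and N1 as the nucleophilic end, and it expected the bond between them to ease the loosening of C9-N4. The two amino groups should make C3 electron rich, and they should stabilise positive character on C9 as it departs from N4. The forecaster judged that a primary alkyl carbon sliding between two heavy-atom partners would stay costly all the same. The forecaster expected C9-N4 to be stretched beyond its normal length at the transition state without being severed, and it expected C9-C3 to be partly formed at a somewhat longer distance. The forecaster concluded that the bond changes should be about evenly advanced and that the transition state would lie central on the path.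

The computed structures come next. The bond that breaks begins with C9-N4 at 1.48 Å at the reactant end of the path. The optimised structure then has C9-N4 at 2.23 Å at the transition state; the forecast of 2.00 Å for C9-N4 came out 0.23 Å too short. The new carbon-carbon bond settles with C9-C3 at 1.54 Å at the product end of the path. The computed geometry holds C9-C3 at 2.24 Å at the transition state; the forecast of 2.20 Å for C9-C3 came out 0.04 Å too short, which counts as a hit. The nitrogen-nitrogen bond appears on the computed path with N4-N1 at 1.77 Å and N4-N1 at 1.32 Å at the product end of the path.

To say how far each bond has come, by bond order is meant the Wiberg bond order in the IAO basis, by charge the IAO charge, at B3LYP-D3(BJ)/def2-SVP. Across the three bonds that form or break, the calculation has a bond order of 0.35 for C9-C3 at the transition state, a bond order of 0.60 for N4-N1 and a bond order of 0.35 for C9-N4. The two remaining bonds show a bond order of 1.86 for N4-O7 and a bond order of 1.21 for C3-N1. Along each bond's own change, C9-C3 has covered 36% of the way to its product bond order; N4-N1 has covered 45% of the way to its product bond order. In the same way, C9-N4 has covered 66% of the way to its product bond order. At the transition state, C9-N4 is further along than C9-C3. By this measure the bond changes are less evenly advanced than the forecaster expected. On average the three forming and breaking bonds stand at 49% of their change in bond order at the transition state, beside a synchronicity of 0.83 at the transition state. The blind forecast that the transition state would be central holds: the saddle point is central.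

Energies come next: the level is ωB97M-V/def2-TZVP//B3LYP-D3(BJ)/def2-SVP in the gas phase and the energies are given in electronic energy, unless something else is named; a barrier is counted from the complex of the two partners. Partner by partner, the 41.4 kcal/mol of electronic energy to distort partner A, the 14.3 kcal/mol of electronic energy to distort partner B and the electronic interaction energy of -12.2 kcal/mol between them add up to the barrier of 43.5 kcal/mol in electronic energy above the separated molecules at B3LYP-D3(BJ)/def2-SVP in the gas phase. The electronic distortion energy of partner B at B3LYP-D3(BJ)/def2-SVP in the gas phase, 14.3 kcal/mol, is smaller than that of partner A, 41.4 kcal/mol. The step as a whole carries a reaction energy in electronic energy between the minima at the two ends of the path at ωB97M-V/def2-TZVP//B3LYP-D3(BJ)/def2-SVP in the gas phase that comes to -11.0 kcal/mol. The climb comes out as a barrier of 60.6 kcal/mol in electronic energy above the complex of the two partners at ωB97M-V/def2-TZVP//B3LYP-D3(BJ)/def2-SVP in the gas phase. The blind forecast of 42.0 kcal/mol for the barrier in electronic energy above the complex of the two partners at ωB97M-V/def2-TZVP//B3LYP-D3(BJ)/def2-SVP in the gas phase came out 18.6 kcal/mol too low.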